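`COc1ccc([C:9]2([N+:3](=[O:6])[O-:7])CC[CH2:4]2)cc1`

When the group on C9 of a nitrocyclobutane is exchanged, how far does the barrier to losing the nitro group along with a ring hydrogen move, and what else moves with it? The 4-methoxyphenyl member gives the reaction as drawn: `COc1ccc([C:9]2([N+:3](=[O:6])[O-:7])CC[CH2:4]2)cc1>>COc1ccc([C:9]2=[CH:4]CC2)cc1.[N:3](=[O:6])[OH:7]`. Its reactant `COc1ccc([C:9]2([N+:3](=[O:6])[O-:7])CC[CH2:4]2)cc1` holds a four-membered carbon ring, and its products are the ring alkene `COc1ccc([C:9]2=[CH:4]CC2)cc1` and the small molecule `[O:6]=[N:3][OH:7]`. C9 carries the nitro group, and C4, directly bonded to it, carries H4. All four members share these bond changes. One bond forms, H4-O7, and two break, H4-C4 and C9-N3. C4-C9 rises to a double bond, and the four-membered ring stays closed.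

What differs sits directly on C9, the atom that gives up N3 and the neighbour of C4. Three members bind C9 to a six-membered carbon ring. In the 4-methoxyphenyl member that ring bears a methoxy group on the carbon opposite the point of attachment, and the 4-cyanophenyl member `N#Cc1ccc([C:9]2([N+:3](=[O:6])[O-:7])CC[CH2:4]2)cc1` bears a cyano group in the same place. The pentafluorophenyl member `[O:6]=[N+:3]([O-:7])[C:9]1(c2c(F)c(F)c(F)c(F)c2F)CC[CH2:4]1` has fluorine on all five remaining ring carbons, two of them next to the point of attachment. The tert-butyl member `CC(C)(C)[C:9]1([N+:3](=[O:6])[O-:7])CC[CH2:4]1` stands apart as drawn: C9 is bonded to a carbon bearing three methyl groups, with no ring in the group.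

How high is the barrier for each group? What follows is electronic energy at ωB97M-V/def2-TZVP on geometries from B3LYP-D3(BJ)/def2-SVP in the gas phase, with each barrier counted from the reactant at its lowest located minimum, wherever nothing else is named. For the two rings with one group opposite C9, the barrier in electronic energy above the reactant at its lowest located minimum at ωB97M-V/def2-TZVP//B3LYP-D3(BJ)/def2-SVP in the gas phase for the 4-cyanophenyl member, 47.1 kcal/mol, is higher than that for the 4-methoxyphenyl member, 45.6 kcal/mol. The remaining pair stands side by side as well: the barrier in electronic energy above the reactant at its lowest located minimum at ωB97M-V/def2-TZVP//B3LYP-D3(BJ)/def2-SVP in the gas phase for the pentafluorophenyl member, 46.5 kcal/mol, and that for the tert-butyl member, 46.8 kcal/mol, are about the same. The spread comes to a range of 1.5 kcal/mol between the lowest and the highest value of the barrier in electronic energy above the reactant at its lowest located minimum at ωB97M-V/def2-TZVP//B3LYP-D3(BJ)/def2-SVP in the gas phase in the series. Beside it stands a range of 3.2 kcal/mol between the lowest and the highest value of the barrier in electronic energy above the reactant at its lowest located minimum at B3LYP-D3(BJ)/def2-SVP in the gas phase in the series.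

Which other quantity changes from member to member? The energy of the whole reaction comes next. Side by side stand a reaction energy of 21.9 kcal/mol in electronic energy between the separate, relaxed molecules of the two sides at ωB97M-V/def2-TZVP//B3LYP-D3(BJ)/def2-SVP in the gas phase for the 4-methoxyphenyl member and a reaction energy of 20.3 kcal/mol in electronic energy between the separate, relaxed molecules of the two sides at ωB97M-V/def2-TZVP//B3LYP-D3(BJ)/def2-SVP in the gas phase for the 4-cyanophenyl member. The other pair shows a reaction energy of 19.3 kcal/mol in electronic energy between the separate, relaxed molecules of the two sides at ωB97M-V/def2-TZVP//B3LYP-D3(BJ)/def2-SVP in the gas phase for the pentafluorophenyl member and a reaction energy of 24.5 kcal/mol in electronic energy between the separate, relaxed molecules of the two sides at ωB97M-V/def2-TZVP//B3LYP-D3(BJ)/def2-SVP in the gas phase for the tert-butyl member.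

The bond orders are of Wiberg's kind, in the IAO basis, at B3LYP-D3(BJ)/def2-SVP. How far has each bond come at the saddle point? The transition state is late in all four members. C9-N3 is the bond at the carbon that carries the varied group. C9-N3 has made 84% of its change in bond order at the transition state of the 4-methoxyphenyl member, and C9-N3 has made 81% of its change in bond order at the transition state of the 4-cyanophenyl member. C9-N3 has made 81% of its change in bond order at the transition state of the pentafluorophenyl member, while C9-N3 has made 79% of its change in bond order at the transition state of the tert-butyl member.

And the two bonds to H4? H4-C4 has made 51% of its change in bond order at the transition state of the 4-methoxyphenyl member, and H4-O7 has made 46% of its change in bond order. H4-C4 and H4-O7 are about equally far along at the transition state of the 4-methoxyphenyl member. At the transition state of the 4-methoxyphenyl member, C9-N3 is further along than H4-C4. At the transition state of the pentafluorophenyl member, H4-C4 is less advanced than C9-N3, and at the transition state of the 4-cyanophenyl member, H4-C4 is less advanced than C9-N3. C9-N3 is further along than H4-O7 at the transition state of the tert-butyl member.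

What does the geometry say of the breaking bond to H4? The optimised structures have H4-C4 at 1.30 Å at the transition state of the 4-methoxyphenyl member and H4-C4 at 1.33 Å at the transition state of the 4-cyanophenyl member. Beside them stand H4-C4 at 1.33 Å at the transition state of the pentafluorophenyl member and H4-C4 at 1.33 Å at the transition state of the tert-butyl member.

How evenly do the three bonds change in each member? The calculation assigns a synchronicity of 0.80 at the transition state of the 4-methoxyphenyl member and a synchronicity of 0.84 at the transition state of the 4-cyanophenyl member. The remaining two carry a synchronicity of 0.84 at the transition state of the pentafluorophenyl member and a synchronicity of 0.86 at the transition state of the tert-butyl member.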